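The ring in which the bonds change at the saddle point of `Fc1ccc([C:5]([CH:6]=[CH2:8])=[CH2:1])cc1.FC(F)[CH:7]=[O:4]>>Fc1ccc([C:5]2=[CH:6][CH2:8][C@H:7](C(F)F)[O:4][CH2:1]2)cc1` has six reacting atoms. C1, C5, C6 and C8 come from the diene `C=CC(=C)c1ccc(F)cc1`, and C7 and O4 come from `O=CC(F)F`.

As drawn, from left to right, this step is a hetero-Diels-Alder reaction of a diene with a heterodienophile.

Which bonds must change on the way to the product? Two bonds form: C8-C7 is one new bond, and C1-O4 closes the ring. C6-C5 rises to a double bond. C8-C6 drops to a single bond, and so does C5-C1. The carbon-oxygen double bond C7-O4 drops to a single bond as well. In the product, O4 stands between C7 and C1, the difluoromethyl group sits on C7, and the fluorophenyl group stays on C5.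

What shape does the saddle point have? It is endo, and the reference group is the difluoromethyl group.

At which level was this geometry found? The saddle point and the minima on both sides were optimised at B3LYP-D3(BJ)/def2-SVP, and every other level here is a single point on those structures. Here the level is B3LYP-D3(BJ)/def2-SVP in the gas phase, energies are told in electronic energy and a barrier is measured from the separated molecules, save where something else is named.

What happens to the barrier at each of the other levels? Begin with the level that keeps the basis set of the optimisation: set against B3LYP-D3(BJ)/def2-SVP, ωB97X-D/def2-SVP//B3LYP-D3(BJ)/def2-SVP raises the barrier, counted from the separated molecules, by 3.8 kcal/mol; both barriers are in electronic energy in the gas phase.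

The next level uses a basis set of the same family, and here set against B3LYP-D3(BJ)/def2-SVP, ωB97X-D/def2-TZVP//B3LYP-D3(BJ)/def2-SVP raises the barrier, counted from the separated molecules, by 7.6 kcal/mol; both barriers are in electronic energy in the gas phase.

The remaining level brings in a basis set of another family: set against B3LYP-D3(BJ)/def2-SVP, ωB97X-D/6-311+G(d,p)//B3LYP-D3(BJ)/def2-SVP raises the barrier, counted from the separated molecules, by 6.0 kcal/mol; both barriers are in electronic energy in the gas phase.

How high, then, is the barrier itself at each level? The starting figure for this saddle point is a 12.1 kcal/mol barrier at B3LYP-D3(BJ)/def2-SVP in the gas phase, in electronic energy, above the separated molecules. In the same order of levels, the next figure is a 15.9 kcal/mol barrier at ωB97X-D/def2-SVP//B3LYP-D3(BJ)/def2-SVP in the gas phase, in electronic energy, above the separated molecules. After it stands a 19.7 kcal/mol barrier at ωB97X-D/def2-TZVP//B3LYP-D3(BJ)/def2-SVP in the gas phase, in electronic energy, above the separated molecules. The last of the four is an 18.1 kcal/mol barrier at ωB97X-D/6-311+G(d,p)//B3LYP-D3(BJ)/def2-SVP in the gas phase, in electronic energy, above the separated molecules.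

What energy separates the two ends of the step, from the diene and the carbonyl partner to the product? The calculation begins with a reaction energy of -36.0 kcal/mol at B3LYP-D3(BJ)/def2-SVP in the gas phase, in electronic energy, between the separate, relaxed molecules of the two sides. Beside it stands a reaction energy of -41.0 kcal/mol at ωB97X-D/def2-SVP//B3LYP-D3(BJ)/def2-SVP in the gas phase, in electronic energy, between the separate, relaxed molecules of the two sides. The next entry is a reaction energy of -33.8 kcal/mol at ωB97X-D/def2-TZVP//B3LYP-D3(BJ)/def2-SVP in the gas phase, in electronic energy, between the separate, relaxed molecules of the two sides. The step closes with a reaction energy of -34.5 kcal/mol at ωB97X-D/6-311+G(d,p)//B3LYP-D3(BJ)/def2-SVP in the gas phase, in electronic energy, between the separate, relaxed molecules of the two sides.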